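`C[Se@:4]([CH2:8][C:5](c1cccc(Cl)c1)=[CH2:7])=[O:9]`

The bonds to make and break, C7-O9 and C8-Se4, stand in this reaction: `C[Se@:4]([CH2:8][C:5](c1cccc(Cl)c1)=[CH2:7])=[O:9]>>C[Se:4][O:9][CH2:7][C:5](c1cccc(Cl)c1)=[CH2:8]`. As drawn, from left to right, this step is a [2,3]-sigmatropic rearrangement of an allylic sulfoxide or selenoxide (the Mislow-Evans type). What is the molecule on the left? It is an allylic selenoxide, `[CH2:7]=[C:5]([CH2:8][Se@@:4](C)=[O:9])c1cccc(Cl)c1`. Its Se4 carries a methyl group, the oxygen O9 through a double bond, and the methylene carbon C8. You follow C8 to C5, which bears a chlorophenyl ring, with the chlorine meta to C5, and the terminal methylene C7 through a double bond. And on the right? There you have `[CH2:8]=[C:5]([CH2:7][O:9][Se:4]C)c1cccc(Cl)c1`, in which Se4 has two neighbours, the methyl group and O9, and O9 links Se4 to C7. Which bond is new? C7-O9 forms, and C7 now carries the oxygen. Which bond is gone? C8-Se4 breaks, and C8 ends as the terminal methylene. What happens to the bonds between the atoms in the middle? C5-C8 rises to a double bond, while C7-C5 drops to a single bond. Se4-O9 drops to a single bond as well. And the stereo mark? The left side draws Se4 as a stereocentre, and the right side draws it with none.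

Both levels are run on one set of geometries, from B3LYP-D3(BJ)/def2-SVP; reaction energies are differences between the reactant and the product, each at its lowest located minimum; electronic energies in the gas phase are used throughout. This step's reaction energy reads -18.1 kcal/mol at B3LYP-D3(BJ)/def2-SVP and -13.9 kcal/mol at ωB97M-V/def2-TZVP: a shift of +4.2 kcal/mol. For this class (191 counted steps), the same change of level shifts the reaction energy by +8.4 kcal/mol in the median, by +2.1 kcal/mol to +10.9 kcal/mol in eight of ten; this step is among those counted and lies inside that span. On a further step of the class, the class's rule gives that step's reaction energy at ωB97M-V/def2-TZVP as the one at B3LYP-D3(BJ)/def2-SVP plus 8.4 kcal/mol; 6.3 kcal/mol is the margin (how far that span reaches from its median); the margin tells how well the one level can stand in for the other in this class, not how accurate either is; the margin, 6.3 kcal/mol, is more than half of the median's 8.4 kcal/mol: the rule tells which way the reaction energy shifts rather than by how much. On this step: -18.1 kcal/mol plus 8.4 kcal/mol gives -9.7 kcal/mol; the value computed at ωB97M-V/def2-TZVP is -13.9 kcal/mol; the difference, 4.2 kcal/mol, is inside the margin; without the median shift the gap is the same, 4.2 kcal/mol.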